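`[CH:8]#[N+:1][CH2-:6].CC(C)N(C)[C:5]#[N:3]>>CC(C)N(C)[C:5]1=[N:3][CH2:6][N:1]=[CH:8]1`

`C[C:8]#[N+:1][CH2-:6].CC(C)N(C)[C:5]#[N:3]>>CC(C)N(C)[C:5]1=[N:3][CH2:6][N:1]=[C:8]1C`

The two reactions shown share their class: either one, taken from left to right as drawn, is a 1,3-dipolar cycloaddition of a nitrile ylide to a cyano group.

The single change between the two structures is the group on C8: the hydrogen member carries a hydrogen atom there, the methyl member a methyl group. On the left-hand side of each reaction stand two molecules, a nitrile ylide and a cyanamide whose amino nitrogen bears a methyl and an isopropyl group. In the ylide, C8 is triply bonded to the positively charged nitrogen N1, and N1 is joined to the negatively charged methylene carbon C6. The right-hand side is one uncharged molecule, a five-membered ring holding two nitrogen atoms. It has two new bonds in both members: C8-C5 forms between the substituted end of the ylide and the cyano carbon, and C6-N3 forms between the methylene carbon and the cyano nitrogen. Two triple bonds are gone: C5-N3 is triple on the left-hand side and double on the right-hand side, and the triple bond of the ylide is drawn double in the ring. In both members the varied group stands directly on C8, an atom of the new bond C8-C5, at the end of the ylide on the left-hand side and on a ring carbon on the right-hand side.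

One definition serves both members: right-hand side less left-hand side, taken between the separate, relaxed molecules of the two sides; the same structures, those optimised in the gas phase, are used in both media; the four reaction energies are electronic energies, computed at B3LYP-D3(BJ)/def2-SVP; lower means more negative or less positive, and a lower member is named only where the two differ by more than 1.0 kcal/mol. In the gas phase the hydrogen member shows a reaction energy of -68.3 kcal/mol, the methyl member one of -67.1 kcal/mol, so that the hydrogen member lies 1.2 kcal/mol lower. The reaction energies in a conductor-like polarizable continuum model of toluene are -66.3 kcal/mol (the hydrogen member) and -65.5 kcal/mol (the methyl member); with a difference of 0.8 kcal/mol no lower member is named. The methyl member's reaction energy less the hydrogen member's equals the energy of an exchange on paper, in which the methyl member's reaction runs forwards and the hydrogen member's backwards. Putting the conductor-like model of toluene in place of the gas phase shifts the hydrogen member's reaction energy by +2.0 kcal/mol and the methyl member's by +1.6 kcal/mol; the difference reads +1.2 kcal/mol in the gas phase and +0.8 kcal/mol in the conductor-like model of toluene and so changes by 0.4 kcal/mol. For this class the count runs over 38 pairs, which draw on 30 reactions: by size, reaction energies shift by 1.2 kcal/mol in the median and differences change by 0.2 kcal/mol; eight in ten differences change by no more than 1.0 kcal/mol; 27 pairs can be ranked in the gas phase, and in the conductor-like model of toluene the ranking is unchanged in 24, reversed in none and lost, as too close, in 3; this pair was itself counted. If the pair is a new one of this class, no correction is applied: the difference in the gas phase is taken over in the conductor-like model of toluene, and eight times out of ten that misses by 1.0 kcal/mol or less; the ranking is kept in 24 of 27 ranked pairs; single reaction energies are shifted at least twice as much, 1.2 kcal/mol against 0.2 kcal/mol in the median; whether the continuum model is right in itself, these counts do not say. This pair's own difference changes by 0.4 kcal/mol between the two settings, within the rule's 1.0 kcal/mol; the ranking that can be given in the gas phase, with the hydrogen member lower, is too close to call in the conductor-like model of toluene.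

How often such an estimate holds was counted on some computed cases of the class; for further cases it may hold less often.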